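Look at what sits on the reacting atoms in this reaction, all of which you can read straight off the drawing: `COC(=O)[CH:2]=[N+:1]=[N-:6].C/[CH:4]=[N:7]/C>>COC(=O)[C@H:2]1[N:1]=[N:6][N:7](C)[C@H:4]1C`. As drawn, from left to right, this step is a 1,3-dipolar cycloaddition of a diazo compound to an imine. Start with the diazo compound, `COC(=O)[CH:2]=[N+:1]=[N-:6]`. What does C2 carry? One hydrogen and a methyl ester group, attached through its carbonyl carbon. C2 is also double-bonded to N1, and N1 is double-bonded to N6, the end of the chain. Where are the formal charges? N1 bears the plus and N6 bears the minus. Now take the imine, `C/[CH:4]=[N:7]/C`. C4 carries one hydrogen and a methyl group, N7 carries a methyl group, and a double bond joins C4 to N7. Neither of these two atoms has a formal charge as drawn.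

Which atoms become bonded? Read the labels across the arrow. The carbon of the diazo compound meets the carbon of the imine: C2-C4 forms. The end nitrogen of the diazo chain meets the imine nitrogen: N6-N7 forms. What happens to the double bonds at the reacting atoms? C2-N1 drops to a single bond, and C4-N7 drops to a single bond. N1-N6 is drawn as a double bond on both sides of the arrow.

What stands on the right? A neutral five-membered ring, closed by the two new bonds. Its C2 bears the hydrogen and the ester group, its C4 bears the hydrogen and the methyl group, and both are drawn as defined stereocentres. Its N7 bears the methyl group.

In this class two molecules meet at the saddle point; level, geometries and harmonic frequencies: B3LYP-D3(BJ)/def2-SVP, gas phase; both barriers count from the separated molecules. Vibrations keep half a quantum each even at absolute zero: the zero-point energy; its change on the way to the saddle point goes into the barrier. This reaction's barrier: 20.7 kcal/mol in electronic energy, 22.4 kcal/mol with zero-point energy; the correction is +1.7 kcal/mol. Over 54 counted reactions of the class: a median of +1.7 kcal/mol, +1.2 kcal/mol to +2.1 kcal/mol for four in five. A margin of 0.5 kcal/mol around the electronic barrier plus 1.7 kcal/mol took in at least four in five of these reactions: keep it for a further reaction. 20.7 kcal/mol plus 1.7 kcal/mol makes 22.4 kcal/mol; computed: 22.4 kcal/mol; the gap, 0.0 kcal/mol, lies inside the margin.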